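`[CH3:2][O:1][CH2:8][C:7]#[CH:5]`

Both reactants are ethers with the same alkyne arm: O1 is bound to C8, C8 to the alkyne carbon C7, and C7 to the terminal carbon C5. On the other side of O1 stands C2, which carries the hydrogen H2 that is to move. In the hydrogen member, `[CH:5]#[C:7][CH2:8][O:1][CH3:2]`, the group that varies on C2 is a hydrogen; in the methyl member, `C#CCOCC`, it is a methyl group.

Which bonds are involved? C5-H2 forms, while C2-H2 and O1-C8 break, and the reacting atoms form a ring of six atoms at the transition state. C2-O1 and C7-C8 rise to double bonds and C5-C7 drops from a triple to a double bond, giving `[CH2:2]=[O:1]` or `C[CH:2]=[O:1]` beside the allene `C=C=C`. The varied group sits on C2 itself, an atom that loses its bond to H2.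

What should a methyl group do there? The forecaster reasoned that C2 would carry some positive and unsaturated character at the saddle point. It expected an alkyl group to stabilise such a centre by donation. The forecaster argued that the carbonyl product of the methyl member would be the more stabilised one, and that part of this would be felt at the saddle point. It also thought that the carbon-hydrogen bond on C2 would be weaker with the methyl group in place. It expected the methyl member to have the lower barrier, and it guessed a definite size for the gap between the two.

The level is ωB97M-V/def2-TZVP//B3LYP-D3(BJ)/def2-SVP in the gas phase and the energies are given in electronic energy, unless something else is named; a barrier is counted from the minimum at the reactant end of the path. The blind forecast that the methyl member would have the lower barrier holds: the barrier in electronic energy above the minimum at the reactant end of the path at ωB97M-V/def2-TZVP//B3LYP-D3(BJ)/def2-SVP in the gas phase for the hydrogen member, 50.1 kcal/mol, is higher than that for the methyl member, 47.8 kcal/mol. On the size of the gap, the blind forecast of 3.0 kcal/mol for the gap by which the methyl member would lie below the other, both barriers taken in electronic energy above the minimum at the reactant end of the path at ωB97M-V/def2-TZVP//B3LYP-D3(BJ)/def2-SVP in the gas phase, came out 0.7 kcal/mol too large, which counts as a hit. With the methyl group on C2, the barrier in electronic energy above the minimum at the reactant end of the path at ωB97M-V/def2-TZVP//B3LYP-D3(BJ)/def2-SVP in the gas phase of the methyl member lies 2.3 kcal/mol below that of the hydrogen member.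

What do the two transition states look like? By bond order is meant the Wiberg bond order in the IAO basis, by charge the IAO charge, at B3LYP-D3(BJ)/def2-SVP. The transition state is central in both members, and the two members are about the same in the mean share of their change in bond order that the three forming and breaking bonds have made, the charge on H2, the charge on O1, the charge on C8 and the charge on C5, all at the transition state.

Start with the two bonds to H2, one of them on the carbon that carries the varied group. At the transition state of the methyl member, C2-H2 and C5-H2 are about equally far along. In the hydrogen member, the question takes in O1-C8 as well: C5-H2, C2-H2 and O1-C8 are about equally far along at the transition state of the hydrogen member.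

How evenly do the bonds change in each member? The synchronicity at the transition state of the methyl member, 0.92, is smaller than that at the transition state of the hydrogen member, 0.98.

What charge sits on C2, the atom that carries the varied group? The charge on C2 at the transition state of the hydrogen member, -0.06 e, is more negative than that at the transition state of the methyl member, 0.10 e.

Where does the step end? The reaction energy in electronic energy between the minima at the two ends of the path at ωB97M-V/def2-TZVP//B3LYP-D3(BJ)/def2-SVP in the gas phase for the hydrogen member, 2.8 kcal/mol, is higher than that for the methyl member, -4.3 kcal/mol.

What remains is the level used for the geometries. There the hydrogen member has a barrier of 43.3 kcal/mol in electronic energy above the minimum at the reactant end of the path at B3LYP-D3(BJ)/def2-SVP in the gas phase for the hydrogen member. The methyl member has a barrier of 40.7 kcal/mol in electronic energy above the minimum at the reactant end of the path at B3LYP-D3(BJ)/def2-SVP in the gas phase for the methyl member.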